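`COC[C:9]1=[CH:3][CH:4]=[CH:2][C@@:7]1(C)[C:1](=O)OC`

C1-C2 has to form and C1-C7 has to break, in this reaction: `COC[C:9]1=[CH:3][CH:4]=[CH:2][C@@:7]1(C)[C:1](=O)OC>>COC[C:9]1=[C:7](C)[C@H:2]([C:1](=O)OC)[CH:4]=[CH:3]1`.

The step drawn here, read from left to right, is a [1,5]-sigmatropic shift of an acyl group around a cyclopentadiene ring.

What is the reactant? Its core is a ring of five carbons, running C7, C9, C3, C4, C2 and back to C7. The ring holds two double bonds, C3-C9 and C2-C4, and these are joined through the single bond C4-C3. C7 is the one saturated ring carbon. It carries no hydrogen, and its four neighbours are all carbon: C2 and C9 in the ring, the carbon of a methyl group, and C1.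

What sits at the other reacting atoms? C1 is the carbonyl carbon of a methyl ester group, and its bond to C7 is its only link to the ring. C2, C3 and C4 each carry one hydrogen. C9 carries a methoxymethyl group, joined through its methylene carbon.

Which bonds change? C1-C7 breaks and C1-C2 forms. C2 and C7 are direct neighbours in the ring, so the ester group ends up on the adjacent ring atom, with its own atoms bonded as before. C2-C4 and C3-C9 each drop to a single bond. C4-C3 and C7-C9 each rise to a double bond. All the hydrogens stay on the carbons that carried them.

What is new in the product? The saturated ring carbon is now C2, a stereocentre bearing one hydrogen and the ester group. C7 now carries the methyl group as its only substituent outside the ring, and it is doubly bonded to C9, the carbon with the methoxymethyl group.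

B3LYP-D3(BJ)/def2-SVP for energies, geometries and harmonic frequencies alike, an ideal gas at 298.15 K and 1 atm; in this class one molecule passes through the saddle point, and barriers count from the reactant at its lowest located minimum.

The Gibbs free energy of activation is the electronic barrier plus the changes in zero-point energy and thermal enthalpy, plus the entropy term, which is minus the temperature times the change in entropy.

The barrier goes from 30.1 kcal/mol in electronic energy to 28.1 kcal/mol in free energy: by -2.0 kcal/mol.

One molecule keeps its translation and nearly all its rotation: the entropy term alone comes to -0.4 kcal/mol.

Over 145 counted reactions of the class: a median of -0.6 kcal/mol, -1.4 kcal/mol to +0.1 kcal/mol for four in five; here it lies under that range.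

Among these reactions a correction of -0.6 kcal/mol brought the electronic barrier to the one in free energy, within a margin of 0.8 kcal/mol, in at least four cases in five.

What the median correction gives here, 29.5 kcal/mol, misses the computed 28.1 kcal/mol by 1.4 kcal/mol: outside the margin.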